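A: The groups next to the metal come first, and this is the step: `[RhH:4]<-1(<-[CH2:3]=[CH:2]1CC1C(=O)c2ccccc2C1=O)(<-[C-]#[O+])(<-[P](C)(c1ccccc1)C)<-[C-]#[O+]>>[Rh:4](<-[C-]#[O+])([C@H:2]([CH3:3])CC1C(c2c(cccc2)C1=O)=O)(<-[P](C)(c1ccccc1)C)<-[C-]#[O+]`

B: The ligands on Rh4 at the start include dimethylphenylphosphine and two carbon monoxide ligands. H4 sits on Rh4 as well, and C2 and C3 hold on side-on as one alkene. From C2 a methylene link runs to a five-membered ring with two ketone groups, and a benzene ring is fused to that ring.

A: Which atoms move?

B: The step is a hydride shift from rhodium to the end carbon of a bound alkene. As drawn, C3-H4 forms, and Rh4-H4 and Rh4-C3 break. In the drawn product, Rh4 holds C2 by one bond, and C3 is a methyl group on C2. The phosphine and both carbonyl groups stay on the metal.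

A: Where do the figures come from?

B: The neural network potential OrbMol v2 gave energies and structures.

A: How does the alkene sit against H4?

B: The alkene starts turned across the bond from Rh4 to H4 and must line up on the way.

A: How far has H4 travelled along the way?

B: Rh4-H4 moves from 1.57 Å in the reactant form to 1.63 Å at the transition state. C3-H4 goes from 1.61 Å in the transition structure to 1.09 Å in the product form.

A: And the hold of the metal on the alkene carbons?

B: Rh4-C3 is 2.25 Å in the transition structure, and Rh4-C2 is 2.14 Å in the transition structure. In the reactant form C2-C3 is 1.39 Å, at the transition state 1.43 Å, in the product form 1.53 Å.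

A: What angles frame the moving hydrogen?

B: The angle C2-Rh4-H4 is 79° at the transition state, and the angle Rh4-H4-C3 is 88° in the transition state.

A: Which energies do we read?

B: OrbMol v2 imitates ωB97M-V/def2-TZVPD; a small network taught at that level on similar steps corrected the electronic energies.

A: Counted from where?

B: Energies are gas-phase electronic energy, measured from the first minimum.

A: The path then crosses a saddle point 14.7 kcal/mol above the start. The barrier is that of one starting conformer.

B: The step ends 4.4 kcal/mol below its start. Its product form faces 19.1 kcal/mol for the reverse step.

A: What stays open in these figures?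

B: The electronic energies hold no zero-point energy, and a hydrogen moves in this step. One arrangement of the ligands was computed.

A: And the rest of the cycle?

B: The other steps of the cycle were not calculated.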